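Question: for the loss of ethene from `[CH3:7][CH2:3][CH:1](C)N[C:6](=[O:9])O`, how much does the barrier move when the level of theory is changed while the structures are kept?

At the saddle point the reacting atoms form a ring of six: C1, C3, C7, H7, O9 and C6. The labelled reaction is `C[CH:1](N[C:6](O)=[O:9])[CH2:3][CH3:7]>>C[CH:1]1N[C:6]1(O)[OH:9].[CH2:7]=[CH2:3]`. In the reactant, C1 carries a methyl group, the nitrogen of the carbamic acid group and the ethyl chain that begins at C3 and ends at C7. H7 is one of the hydrogens on C7, and O9 is the doubly bonded oxygen on C6. Going round the ring, C1-C3 breaks and C7-H7 breaks, which frees C3 and C7 as `[CH2:7]=[CH2:3]`, where C3-C7 rises to a double bond. H7 goes to the oxygen, so that O9-H7 forms, and C6-O9 drops to a single bond. C1-C6 forms as well. C1 and C6 are both already joined to the nitrogen, so a ring of three atoms closes in `C[CH:1]1N[C:6]1(O)[OH:9]`, whose carbon C6 now bears two hydroxyl groups.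

The saddle point and the minima on both sides were optimised at B3LYP-D3(BJ)/def2-SVP in the gas phase; every other level is a single point on those structures. Two things are open. How high is the climb to this saddle point? By how much does the answer change from one level to the next? For the convention, barriers are counted from the minimum at the reactant end of the path; unless something else is named they are given in electronic energy, in the gas phase, at B3LYP-D3(BJ)/def2-SVP.

The shifts come before the barriers themselves, with the level nearest in name at the head of the list. Set against B3LYP-D3(BJ)/def2-SVP, B3LYP/def2-SVP//B3LYP-D3(BJ)/def2-SVP moves the barrier, counted from the minimum at the reactant end of the path, by 0.8 kcal/mol, which counts as about the same, both in electronic energy in the gas phase. Next in line is a level with another functional and another basis set: set against B3LYP-D3(BJ)/def2-SVP, M06-2X/def2-TZVP//B3LYP-D3(BJ)/def2-SVP moves the barrier, counted from the minimum at the reactant end of the path, by 0.2 kcal/mol, which counts as about the same, both in electronic energy in the gas phase. For the remaining level, set against B3LYP-D3(BJ)/def2-SVP, ωB97M-V/def2-TZVP//B3LYP-D3(BJ)/def2-SVP raises the barrier, counted from the minimum at the reactant end of the path, by 2.6 kcal/mol, both in electronic energy in the gas phase.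

Now the barriers, in the same order of levels. On the optimised structures themselves the calculation gives a barrier of 109.4 kcal/mol in electronic energy above the minimum at the reactant end of the path at B3LYP-D3(BJ)/def2-SVP in the gas phase. The single point that comes next yields a barrier of 110.2 kcal/mol in electronic energy above the minimum at the reactant end of the path at B3LYP/def2-SVP//B3LYP-D3(BJ)/def2-SVP in the gas phase. Then comes a barrier of 109.6 kcal/mol in electronic energy above the minimum at the reactant end of the path at M06-2X/def2-TZVP//B3LYP-D3(BJ)/def2-SVP in the gas phase. The series of barriers closes with a barrier of 112.0 kcal/mol in electronic energy above the minimum at the reactant end of the path at ωB97M-V/def2-TZVP//B3LYP-D3(BJ)/def2-SVP in the gas phase.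

What does the step cost between its two end minima? The geometry's own level finds a reaction energy of 71.0 kcal/mol in electronic energy between the minima at the two ends of the path at B3LYP-D3(BJ)/def2-SVP in the gas phase. The same quantity comes out as a reaction energy of 69.2 kcal/mol in electronic energy between the minima at the two ends of the path at B3LYP/def2-SVP//B3LYP-D3(BJ)/def2-SVP in the gas phase. The third level in the list has a reaction energy of 63.6 kcal/mol in electronic energy between the minima at the two ends of the path at M06-2X/def2-TZVP//B3LYP-D3(BJ)/def2-SVP in the gas phase. The fourth has a reaction energy of 65.8 kcal/mol in electronic energy between the minima at the two ends of the path at ωB97M-V/def2-TZVP//B3LYP-D3(BJ)/def2-SVP in the gas phase.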